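Let's start with what is on the board, the step as we draw it: `C[N+:2](=[CH2:8])[N-:9]C(=O)C(F)(F)F.C[CH:5]=[CH2:1]>>C[N:2]1[CH2:8][CH2:1][C@H:5](C)[N:9]1C(=O)C(F)(F)F`. On the left, N2 carries a positive formal charge, a methyl group and a double bond to the methylene carbon C8. Its other neighbour, N9, carries a negative formal charge and the trifluoroacetyl group. The three-atom chain C8, N2, N9 thus has a methylene at one end and a nitrogen bearing the trifluoroacetyl group at the other. In the alkene, C1 is the terminal methylene, and its neighbour C5 bears the methyl group.

Now we compare the two sides of the arrow. Two bonds form: C8-C1 and N9-C5. C8-N2 drops to a single bond, and C1-C5 drops to a single bond. The product is a five-membered ring and carries no formal charges. N2 keeps its methyl group, N9 keeps the trifluoroacetyl group, and C5 keeps its methyl group and is now a stereocentre.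

The step drawn here, read from left to right, is a 1,3-dipolar cycloaddition of an azomethine imine to an alkene.

What do we write on the board for its barrier? There is one saddle point, yet several numbers can be quoted for it. How high is it under the convention we adopt? How far does that figure move when the geometries stay put and only the method for the energy changes? And what happens once a surrounding medium enters?

We fix our terms first: unless something else is named, barriers are counted from the separated molecules and given in electronic energy, in the gas phase, at ωB97M-V/def2-TZVP//B3LYP-D3(BJ)/def2-SVP. The endo transition state carries an 11.4 kcal/mol barrier above the separated molecules, in electronic energy at ωB97M-V/def2-TZVP//B3LYP-D3(BJ)/def2-SVP in the gas phase.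

Now we keep those geometries and change the method alone. The barrier in electronic energy above the separated molecules in the gas phase, always with the saddle point and the minima on both sides as optimised at B3LYP-D3(BJ)/def2-SVP, comes to 4.8 kcal/mol at B3LYP-D3(BJ)/def2-SVP, 3.8 kcal/mol at B3LYP-D3(BJ)/6-31G(d), 9.5 kcal/mol at B3LYP-D3(BJ)/def2-TZVP and 11.4 kcal/mol at ωB97M-V/def2-TZVP. We read each shift against the level that gave the geometries. From B3LYP-D3(BJ)/def2-SVP to B3LYP-D3(BJ)/6-31G(d)//B3LYP-D3(BJ)/def2-SVP the barrier, counted from the separated molecules, moves by 1.0 kcal/mol: the two values count as about the same; both barriers are in electronic energy in the gas phase. From B3LYP-D3(BJ)/def2-SVP to B3LYP-D3(BJ)/def2-TZVP//B3LYP-D3(BJ)/def2-SVP the barrier, counted from the separated molecules, rises by 4.7 kcal/mol; both barriers are in electronic energy in the gas phase.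

Next comes the medium, through two solvents with two continuum models each. Going from the gas phase to a conductor-like polarizable continuum model of acetonitrile at B3LYP-D3(BJ)/def2-SVP, in electronic energy, raises the barrier, counted from the separated molecules, by 2.2 kcal/mol. The second model of the same solvent comes next. Going from the gas phase to the SMD (solvation model based on density) continuum model of acetonitrile at B3LYP-D3(BJ)/def2-SVP, in electronic energy, raises the barrier, counted from the separated molecules, by 1.6 kcal/mol. For the other solvent we take the same pair of models. Going from the gas phase to a conductor-like polarizable continuum model of toluene at B3LYP-D3(BJ)/def2-SVP, in electronic energy, raises the barrier, counted from the separated molecules, by 1.3 kcal/mol. Going from the gas phase to the SMD (solvation model based on density) continuum model of toluene at B3LYP-D3(BJ)/def2-SVP, in electronic energy, moves the barrier, counted from the separated molecules, by 0.7 kcal/mol: the two values count as about the same.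

Where does the step lead? The step carries a reaction energy of -37.9 kcal/mol between the minima at the two ends of the path, in electronic energy at B3LYP-D3(BJ)/def2-SVP in the gas phase. The calculation also gives a reaction energy of -41.5 kcal/mol between the minima at the two ends of the path, in electronic energy at ωB97M-V/def2-TZVP//B3LYP-D3(BJ)/def2-SVP in the gas phase.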